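Both molecules carry an acetyl group directly on a reacting carbon: in `CC(=O)[CH:8]=[N+:9]=[N-:7]` it sits on C8, the carbon of the diazo unit, and in `CC(=O)[C:2](C)=[CH2:3]` it sits on C2, one end of the alkene. The product as drawn is `CC(=O)[C@H:8]1[N:9]=[N:7][C@:2](C)(C(C)=O)[CH2:3]1`. As drawn, from left to right, this step is a 1,3-dipolar cycloaddition of a diazo compound to an alkene.

Take the diazo compound first. C8 bears one hydrogen and the acetyl group, and a double bond joins it to N9. N9 carries the formal plus charge, and N7, at the end of the chain, carries the formal minus charge. In the alkene, C2 bears a methyl group and the acetyl group, while C3 is a plain methylene end with two hydrogens. All the substituents of the alkene stand on C2.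

Two bonds form, and each joins one molecule to the other. C8-C3 forms between the diazo carbon and the methylene end. N7-C2 forms between the terminal nitrogen and the carbon with the methyl and acetyl groups. C3-C2 drops to a single bond. C8-N9 drops to a single bond. No bond breaks as drawn. The hydrogen on C8, the methyl group on C2 and both acetyl groups keep their bonds as drawn.

What is new in the product is a five-membered ring of C8, N9, N7, C2 and C3, with a double bond drawn between the two nitrogens and the formal charges gone. C8 now bears its hydrogen and acetyl group beside two ring bonds, C2 bears methyl and acetyl beside two ring bonds, and C3 is a ring methylene. C8 and C2 are both stereocentres, each drawn with a defined configuration.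

B3LYP-D3(BJ)/def2-SVP, gas phase, for energies, geometries and harmonic frequencies alike; in this class two molecules meet at the saddle point, and both barriers count from the separated molecules. Added here is the change in zero-point energy, the energy that a molecule's vibrations keep even at absolute zero. This reaction's barrier: 11.7 kcal/mol in electronic energy, 13.0 kcal/mol with zero-point energy; the correction is +1.3 kcal/mol. Over 641 counted reactions of the class: a median of +1.6 kcal/mol, +1.2 kcal/mol to +2.0 kcal/mol for four in five. Among these reactions a correction of +1.6 kcal/mol brought the electronic barrier to the one with zero-point energy, within a margin of 0.4 kcal/mol, in at least four cases in five. For this reaction the sum is 13.3 kcal/mol, the computed barrier 13.0 kcal/mol: a gap of 0.3 kcal/mol, inside the margin.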